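`[CH2:6]=[CH:2][CH:7]=[CH2:4].Brc1ccc(C[CH:9]=[O:1])cc1`

Student: What happens to this ring closure when the hydrogen on C4 of the diene is replaced by another group?

Tutor: Which of the four members climbs the lowest barrier, and what else changes from one member to the next? Let us take this slowly and begin with the drawings. Here is the reaction with the plain diene: `[CH2:6]=[CH:2][CH:7]=[CH2:4].Brc1ccc(C[CH:9]=[O:1])cc1>>Brc1ccc(C[C@@H:9]2[CH2:6][CH:2]=[CH:7][CH2:4][O:1]2)cc1`. The diene `[CH2:6]=[CH:2][CH:7]=[CH2:4]` meets the aldehyde `[O:1]=[CH:9]Cc1ccc(Br)cc1`, whose carbonyl carbon is C9 and whose oxygen is O1. Two bonds form, C6-C9 and C4-O1. Across the diene, C2-C7 rises to a double bond, while C6-C2 and C7-C4 each drop to a single bond. In the aldehyde, C9-O1 drops to a single bond. The new ring holds six atoms: C6, C2, C7, C4, O1 and C9. All of this is shared by the four members, and the aldehyde, with its bromine on the benzene ring, stays the same throughout.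

Only the diene differs. In the bromo member, `[CH2:6]=[CH:2]/[CH:7]=[CH:4]/Br`, a bromine atom stands on C4. In the trifluoromethyl member, `[CH2:6]=[CH:2]/[CH:7]=[CH:4]/C(F)(F)F`, C4 carries a carbon bearing three fluorines. In the nitro member, `[CH2:6]=[CH:2]/[CH:7]=[CH:4]/[N+](=O)[O-]`, C4 carries a nitrogen bearing two oxygens, with a positive formal charge on that nitrogen and a negative one on one oxygen. Look at where the change sits: directly on C4, the carbon that receives O1, at the opposite end of the diene from C6, the carbon that receives C9. The hydrogen and bromo members place a single atom on C4, and the trifluoromethyl and nitro members place a group of several atoms there.

What does that change do to the height of the barrier? Before any energy, one convention: unless the sentence names something else, read every energy as electronic energy at ωB97M-V/def2-TZVP on geometries from B3LYP-D3(BJ)/def2-SVP in the gas phase and every barrier as measured from the separated molecules. Now the first part of your answer: the lowest barrier in electronic energy above the separated molecules at ωB97M-V/def2-TZVP//B3LYP-D3(BJ)/def2-SVP in the gas phase in the series is 22.2 kcal/mol, for the bromo member. With the plain diene, the calculation arrives at a barrier of 23.8 kcal/mol in electronic energy above the separated molecules at ωB97M-V/def2-TZVP//B3LYP-D3(BJ)/def2-SVP in the gas phase for the hydrogen member. Turning to the two members with a group of several atoms on C4, the barrier in electronic energy above the separated molecules at ωB97M-V/def2-TZVP//B3LYP-D3(BJ)/def2-SVP in the gas phase for the trifluoromethyl member, 24.6 kcal/mol, and that for the nitro member, 25.1 kcal/mol, are about the same. The four values span a range of 2.9 kcal/mol between the lowest and the highest value of the barrier in electronic energy above the separated molecules at ωB97M-V/def2-TZVP//B3LYP-D3(BJ)/def2-SVP in the gas phase in the series.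

Next, one quantity at a time. Does the reaction energy change along with the barrier? Computed for all four, and in rising order of the reaction energy in electronic energy between the separate, relaxed molecules of the two sides at ωB97M-V/def2-TZVP//B3LYP-D3(BJ)/def2-SVP in the gas phase: the bromo member, -32.3 kcal/mol; the nitro member, -30.3 kcal/mol; the hydrogen member, -28.8 kcal/mol; the trifluoromethyl member, -27.0 kcal/mol.

Now we turn to the new bonds themselves, and here one more convention is needed: by bond order is meant the Wiberg bond order in the IAO basis, at B3LYP-D3(BJ)/def2-SVP. How far has C4-O1, the bond at the carbon that bears the group, come at the transition state? In rising order of the share of its change in bond order that C4-O1 has made at the transition state: the bromo member, 25%; the nitro member, 32%, and the hydrogen member, 35%, and the trifluoromethyl member, 35%, about the same.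

And the other new bond, seen as a distance? The optimised structures have C6-C9 measuring 2.02 Å at the transition state of the hydrogen member and C6-C9 measuring 1.92 Å at the transition state of the bromo member. Beside these stand C6-C9 measuring 2.00 Å at the transition state of the trifluoromethyl member and C6-C9 measuring 1.97 Å at the transition state of the nitro member.

How evenly do the two bonds change? For this the calculation assigns a synchronicity of 0.83 at the transition state of the hydrogen member and a synchronicity of 0.64 at the transition state of the bromo member. The remaining pair has a synchronicity of 0.82 at the transition state of the trifluoromethyl member and a synchronicity of 0.77 at the transition state of the nitro member.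

Which of the two new bonds has come further? Two members give a clear reply: at the transition state of the bromo member, C6-C9 is further along than C4-O1, and at the transition state of the nitro member, C6-C9 is further along than C4-O1.

Last, where on the path does each saddle point stand? The transition state of the bromo member is early. Of the remaining three, the transition state of the hydrogen member is central, the transition state of the trifluoromethyl member is central, and the transition state of the nitro member is central.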